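Read the groups on the reacting atoms straight off the drawing: `C/[N:3]=[N+:1](\C)[N-:7]C(=O)CC#N.Br[C:6]#[CH:2]>>C[N:3]1[N:1](C)[N:7](C(=O)CC#N)[C:6](Br)=[CH:2]1`. The step drawn here, read from left to right, is a 1,3-dipolar cycloaddition of an azimine to an alkyne. The nitrogen partner is a chain of three nitrogens, N3, N1 and N7. N3 carries a methyl group and is drawn double-bonded to N1. N1, in the middle, carries a methyl group of its own and bears the formal positive charge. N7, at the far end, bears the formal negative charge and carries an acyl group: its carbonyl carbon is joined to a methylene, and the methylene to a cyano group. The other molecule is a two-carbon alkyne, with a hydrogen on C2 and a bromine on C6. Two bonds form: N3-C2 closes at one end of the chain, and N7-C6 closes at the other. N3-N1 drops to a single bond, and C2-C6 goes from triple to double. The formal charges on N1 and N7 are gone in the product, a five-membered ring of three nitrogens and two carbons. Each barrier stands above the separated molecules; the geometries are those optimised in the gas phase, and a solvent model enters by single-point energies on them; one level serves throughout, B3LYP-D3(BJ)/def2-SVP, and the energies are electronic. This step has a barrier of 9.6 kcal/mol in a conductor-like polarizable continuum model of acetonitrile and one of 8.4 kcal/mol in the SMD (solvation model based on density) continuum model of acetonitrile; that makes a shift of -1.2 kcal/mol. In the class as counted, 418 steps, the shifts centre on a median of -1.0 kcal/mol, with eight of ten inside -1.5 kcal/mol to -0.5 kcal/mol; this step belongs to those counted and lies within that span. With a further step of the class in view, the estimate of the barrier in the SMD model of acetonitrile is the value in the conductor-like model of acetonitrile less 1.0 kcal/mol, in most cases within 0.5 kcal/mol, the span's greatest distance from the median; no error of a continuum model is in that margin, only the spread of the shift. With this step's own numbers the rule reads 9.6 kcal/mol less 1.0 kcal/mol, or 8.6 kcal/mol; the barrier computed in the SMD model of acetonitrile is 8.4 kcal/mol, so that 0.2 kcal/mol lies between the two, inside the margin; without the 1.0 kcal/mol of the rule the gap is 1.2 kcal/mol.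

How often such an estimate holds was counted on some computed cases of the class; for further cases it may hold less often.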